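What could the forecaster see, and what not? It saw the open reactant `[CH-:3]=[N+:9]=[C:4](N)C/C=C\C` and the closed product `C/C=C\CC1(N)C=N1`, the list of bonds that change, and the method to be used. It saw no energy, no distance and no charge from the calculation.

What do the drawings say by themselves? In the reactant, the carbon C3 carries one hydrogen and a formal negative charge. The nitrogen N9 carries a formal positive charge and stands between C3 and C4, with a double bond drawn to each. C4 bears the amino group and the chain with the alkene. In the product, C3, C4 and N9 make up a ring of three atoms, and C4 has four substituents. The bond C4-C3 forms, and the bond C4-N9 drops to a single bond. Nothing is drawn as breaking.

How did the forecaster reason toward a barrier? The forecaster thought that the amino group on C4 stabilizes the open form through delocalization. It reasoned that giving this up should push the barrier upward. The chain was expected to take no electronic part. The forecaster judged that the closure would release energy, since a charged open form would become an ordinary closed molecule. The forecaster concluded that the climb would stay small.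

Where did it place the transition state? The forecaster argued that a closure that releases energy should have a transition state that looks like the reactant. It pictured the open form already bent. The two carbons were expected to stand apart by more than a single bond's length.

What does the saddle point look like in the calculation? The reacting atoms form a ring of three, and the path runs in one stage. The calculation gives a C4-C3 distance of 2.02 Å at the transition state, against a C4-C3 distance of 1.45 Å at the product end of the path. The motion across the top carries a single imaginary frequency of 419i cm-1.

How far have the bonds changed there? For what comes next, the charges are IAO charges and the bond orders are of Wiberg's kind, in the IAO basis, at B3LYP-D3(BJ)/def2-SVP. The calculation gives a bond order of 0.25 for C4-C3 at the transition state and a bond order of 1.16 for C4-N9. In terms of progress, C4-C3 has made 5% of its change in bond order.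

Where does the charge sit? The path starts with C3 with a charge of -0.27 e at the reactant end of the path and C4 with a charge of 0.18 e. At the top the calculation finds C3 with a charge of -0.35 e at the transition state and C4 with a charge of 0.39 e.

How high is the climb? For the energies, the level is ωB97M-V/def2-TZVP//B3LYP-D3(BJ)/def2-SVP in the gas phase and the energies are given in electronic energy, unless something else is named; a barrier is counted from the minimum at the reactant end of the path. The calculation gives a barrier of 18.2 kcal/mol in electronic energy above the minimum at the reactant end of the path at ωB97M-V/def2-TZVP//B3LYP-D3(BJ)/def2-SVP in the gas phase. For the whole step it gives a reaction energy of -8.7 kcal/mol in electronic energy between the minima at the two ends of the path at ωB97M-V/def2-TZVP//B3LYP-D3(BJ)/def2-SVP in the gas phase.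

What became of each item? On the distance between the two carbons: the blind forecast of 2.05 Å for C4-C3 at the transition state came out 0.03 Å too long, which counts as a hit. On the place of the saddle point along the path: the blind forecast that the transition state would be early holds: this is an early transition state. On the barrier: the blind forecast of 13.0 kcal/mol for the barrier in electronic energy above the minimum at the reactant end of the path at ωB97M-V/def2-TZVP//B3LYP-D3(BJ)/def2-SVP in the gas phase came out 5.2 kcal/mol too low.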